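`C/[C:5](C1CC1)=[S+:9]\[O-:8].COC(=O)[CH:6]=[CH2:1]`

C5 bears a methyl group and a cyclopropyl group and is double-bonded to S9, which carries O8. In the other molecule, C6 bears the ester group and C1 is a bare methylene end. The step as drawn is `C/[C:5](C1CC1)=[S+:9]\[O-:8].COC(=O)[CH:6]=[CH2:1]>>COC(=O)[C@H:6]1[C@:5](C)(C2CC2)[S:9][O:8][CH2:1]1`.

The step drawn here, read from left to right, is a 1,3-dipolar cycloaddition of a sulfine (a thiocarbonyl oxide) to an alkene. Partner A is `C/[C:5](=[S+:9]\[O-:8])C1CC1`, which bears C5, O8 and S9, and partner B is `[CH2:1]=[CH:6]C(=O)OC`, which bears C1 and C6.

Which bonds have to change? C5-C6 forms between the two substituted carbons, and O8-C1 forms at the methylene end, so a five-membered ring closes. C6-C1 drops to a single bond, and C5-S9 drops to a single bond.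

What should the structures lead one to look for? The forecaster reasoned that two substituted carbons meeting at C5-C6 would keep that contact long. It judged that the orbital match along C5-C6 would be poor, and that this would loosen the contact further. O8 was expected to reach the open methylene C1 with ease. The forecaster mistakenly thought that the short natural length of a carbon-oxygen bond would mean real bonding progress even at moderate separation; a shorter natural length in fact means less progress at a given separation. On the forecaster's reasoning, O8-C1 should be further along in bond order than C5-C6. The forecaster inferred that the substitution at C5 and the poor orbital match would raise the barrier above the complex.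

How long are the new bonds at the saddle point? The optimised structure has C5-C6 at 2.41 Å and O8-C1 at 1.97 Å at the transition state. The forecast of 2.35 Å for C5-C6 was 0.06 Å too short, which counts as a hit. At the oxygen end, the forecast of 2.05 Å for O8-C1 was 0.08 Å too long, which counts as a hit. For comparison, the calculation reaches a C5-C6 distance of 1.57 Å at the product end of the path and an O8-C1 distance of 1.42 Å.

The charges are IAO charges and the bond orders are of Wiberg's kind, in the IAO basis, at B3LYP-D3(BJ)/def2-SVP. How far has each new bond come? C5-C6 stands at 30% of its change in bond order at the transition state, and O8-C1 stands at 44% of its change in bond order. The blind forecast that O8-C1 would be further along than C5-C6 at the transition state has the numbers leaning in its favour: they put O8-C1 ahead, though not by enough on every measure for a firm call. The two bonds drawn double stand at a bond order of 1.29 for C5-S9 at the transition state and a bond order of 1.44 for C6-C1.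

Where on the path does this point lie? The two forming bonds have made 37% of their change in bond order on average, and the saddle point is early. As for the course of the reaction, the path runs in one stage.

Which partner gives electrons? Partner A has given up 0.04 e of charge at the transition state, and partner B has taken up 0.04 e of charge at the transition state. The frontier orbitals offer this comparison: the gap from the HOMO of partner B to the LUMO of partner A at B3LYP-D3(BJ)/def2-SVP, 5.8 eV, is larger than the gap from the HOMO of partner A to the LUMO of partner B at B3LYP-D3(BJ)/def2-SVP, 4.9 eV.

How high is the climb? Energies are given in electronic energy at ωB97M-V/def2-TZVP//B3LYP-D3(BJ)/def2-SVP in the gas phase, unless something else is named, and a barrier is counted from the complex of the two partners. The path computed for this step runs through the exo saddle point. The calculation gives a barrier of 25.8 kcal/mol in electronic energy above the complex of the two partners at ωB97M-V/def2-TZVP//B3LYP-D3(BJ)/def2-SVP in the gas phase. The blind forecast of 19.0 kcal/mol for the barrier in electronic energy above the complex of the two partners at ωB97M-V/def2-TZVP//B3LYP-D3(BJ)/def2-SVP in the gas phase was 6.8 kcal/mol too low.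

What does bending the partners into shape cost? The electronic distortion energy of partner A at B3LYP-D3(BJ)/def2-SVP in the gas phase, 18.7 kcal/mol, is larger than that of partner B, 9.0 kcal/mol. Set against that cost stands an electronic interaction energy of -18.8 kcal/mol between the two distorted partners at the transition state at B3LYP-D3(BJ)/def2-SVP in the gas phase.

Where does the step end? The two ends of the path are separated by a -23.5 kcal/mol reaction energy in electronic energy between the minima at the two ends of the path at ωB97M-V/def2-TZVP//B3LYP-D3(BJ)/def2-SVP in the gas phase.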